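How high is the barrier of this step, and which number should I quote for it?

Let us read the groups off the drawing first: `C[C@@H:9](c1ccc(C#N)cc1)/[CH:2]=[CH:4]\[CH:7]=[CH2:1]>>C/[C:9](c1ccc(C#N)cc1)=[CH:2]/[CH:4]=[CH:7]\[CH3:1]`. On the left, C9 bears H9, a methyl group and a para-cyanophenyl ring, and its fourth bond goes to C2. From C2 the chain runs through C4 and C7 to the methylene end, C1.

The step drawn here, read from left to right, is a [1,5]-sigmatropic hydrogen shift.

H9-C9 breaks and H9-C1 forms. In the drawn product, C9-C2 rises to a double bond, C4-C7 rises to a double bond, C2-C4 drops to a single bond and C7-C1 drops to a single bond.

Before any calculation, what might the groups on C9 do? The forecaster reasoned that the methyl group and the cyanophenyl ring should stabilize a partial radical or charge developing at C9. The cyano group was thought to help accept the electron density left on the conjugated carbons. The forecaster argued that these groups should weaken the H9-C9 bond and lower the barrier below that of a bare diene. The forecaster expected the product to gain from more substituted alkenes and from conjugation of the diene with the ring. It judged that these gains should make the step clearly exothermic.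

Now to your question. One saddle point can carry several correct numbers, so we take them in turn. Unless something else is named, an energy here is an electronic energy at ωB97M-V/def2-TZVP on geometries from B3LYP-D3(BJ)/def2-SVP in the gas phase and a barrier is counted from the reactant at its lowest located minimum.

On that footing, the climb comes out as a barrier that comes to 37.8 kcal/mol in electronic energy above the reactant at its lowest located minimum at ωB97M-V/def2-TZVP//B3LYP-D3(BJ)/def2-SVP in the gas phase. The blind forecast of 31.0 kcal/mol for the barrier in electronic energy above the reactant at its lowest located minimum at ωB97M-V/def2-TZVP//B3LYP-D3(BJ)/def2-SVP in the gas phase was 6.8 kcal/mol too low.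

The count can begin elsewhere too: the path itself starts from a minimum of its own, which gives a barrier that comes to 35.9 kcal/mol in electronic energy above the minimum at the reactant end of the path at ωB97M-V/def2-TZVP//B3LYP-D3(BJ)/def2-SVP in the gas phase.

What happens if the geometries stay and the method changes? With the saddle point and the minima on both sides kept as optimised at B3LYP-D3(BJ)/def2-SVP, the barrier in electronic energy above the reactant at its lowest located minimum in the gas phase comes to 33.2 kcal/mol at B3LYP-D3(BJ)/def2-SVP, 37.1 kcal/mol at ωB97X-D/6-311+G(d,p), 37.6 kcal/mol at ωB97X-D/def2-TZVP and 37.8 kcal/mol at ωB97M-V/def2-TZVP. Set beside the geometry's own level, in electronic energy in the gas phase, the change from B3LYP-D3(BJ)/def2-SVP to ωB97X-D/6-311+G(d,p)//B3LYP-D3(BJ)/def2-SVP raises the barrier, counted from the reactant at its lowest located minimum, by 3.9 kcal/mol. In the same way, in electronic energy in the gas phase, the change from B3LYP-D3(BJ)/def2-SVP to ωB97X-D/def2-TZVP//B3LYP-D3(BJ)/def2-SVP raises the barrier, counted from the reactant at its lowest located minimum, by 4.4 kcal/mol.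

Solvent comes last, with two continuum models for each of two solvents. For one solvent, the barrier, counted from the reactant at its lowest located minimum, moves by 0.8 kcal/mol on the way from the gas phase into a conductor-like polarizable continuum model of acetonitrile, at B3LYP-D3(BJ)/def2-SVP, in electronic energy: the two values count as about the same. With its second model, the barrier, counted from the reactant at its lowest located minimum, moves by 0.9 kcal/mol on the way from the gas phase into the SMD (solvation model based on density) continuum model of acetonitrile, at B3LYP-D3(BJ)/def2-SVP, in electronic energy: the two values count as about the same. Then the other solvent: the barrier, counted from the reactant at its lowest located minimum, moves by 0.5 kcal/mol on the way from the gas phase into a conductor-like polarizable continuum model of toluene, at B3LYP-D3(BJ)/def2-SVP, in electronic energy: the two values count as about the same. Its second model completes the set: the barrier, counted from the reactant at its lowest located minimum, moves by 0.4 kcal/mol on the way from the gas phase into the SMD (solvation model based on density) continuum model of toluene, at B3LYP-D3(BJ)/def2-SVP, in electronic energy: the two values count as about the same.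

Finally, where does the step lead? The path closes with a reaction energy that comes to -5.5 kcal/mol in electronic energy between the minima at the two ends of the path at ωB97M-V/def2-TZVP//B3LYP-D3(BJ)/def2-SVP in the gas phase. The geometry's own method yields a reaction energy that comes to -6.9 kcal/mol in electronic energy between the minima at the two ends of the path at B3LYP-D3(BJ)/def2-SVP in the gas phase. The step also has a reaction energy that comes to -4.8 kcal/mol in electronic energy between the reactant and the product, each at its lowest located minimum at ωB97M-V/def2-TZVP//B3LYP-D3(BJ)/def2-SVP in the gas phase. The blind forecast of -9.0 kcal/mol for the reaction energy in electronic energy between the reactant and the product, each at its lowest located minimum at ωB97M-V/def2-TZVP//B3LYP-D3(BJ)/def2-SVP in the gas phase was 4.2 kcal/mol too low.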